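Which bonds change in the step `CC([CH3:9])[C@@H:8]1[C@H](C)[O:2]1>>C[C@H]([OH:2])[C@H:8]1[C@H](C)[CH2:9]1`, and how high is its barrier?

The ring of atoms in which the bonds change at the saddle point has four atoms: C8, C9, H9 and O2. The bonds that change in this step: a carbon-carbon bond forms, a hydrogen-oxygen bond forms, a carbon-hydrogen bond breaks and a carbon-oxygen bond breaks; the members of its class, steps that start from one molecule, drawn from two public data sets and recomputed here, share this pattern. In the steps of one class the same bonds change and the same ones share an atom; the members have at most 10 non-hydrogen atoms.

The reactant is a neutral epoxide, in which O2, C8 and a second carbon make up a three-membered ring. That second ring carbon bears a methyl group and one hydrogen. C8 bears one hydrogen and an isopropyl group, joined to C8 through its methine carbon. C9 is one of the two methyl carbons of that group, and H9 is one of the three hydrogens on C9. O2 bears no hydrogen. The C9-H9 bond breaks and the O2-H9 bond forms. The C8-O2 bond breaks, and the epoxide ring opens. C8 and C9 are both joined to the methine carbon, so the C9-C8 bond closes a three-membered carbon ring. The product `C[C@H]([OH:2])[C@@H:8]1[CH2:9][C@H]1C` is a cyclopropane: C9 is now a ring methylene, C8 bears a hydroxyethyl group, and O2 is the hydroxyl oxygen of that group, bonded to the former H9.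

B3LYP-D3(BJ)/def2-SVP for energies, geometries and harmonic frequencies alike, an ideal gas at 298.15 K and 1 atm; in this class one molecule passes through the saddle point, and barriers count from the minimum at the reactant end of the path. To the electronic barrier are added the changes in zero-point energy and thermal enthalpy and the entropy term, which is minus the temperature times the change in entropy. In electronic energy the barrier is 69.6 kcal/mol, in free energy 66.8 kcal/mol: this step's correction comes to -2.8 kcal/mol. -4.8 kcal/mol is the median correction over 34 of the class's steps, and -6.7 kcal/mol to -3.3 kcal/mol holds four in five of them; the step told here lies over that range. A margin of 1.9 kcal/mol around the electronic barrier less 4.8 kcal/mol took in at least four in five of these steps: keep it for a further step. 69.6 kcal/mol less 4.8 kcal/mol leaves 64.8 kcal/mol; computed: 66.8 kcal/mol; the gap, 2.0 kcal/mol, lies outside the margin.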